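`Brc1ccc(C[C:3]#[CH:2])cc1.C[S:9][OH:6]`

Bonds to keep track of: C2-H6, C3-S9 and O6-H6, all in `Brc1ccc(C[C:3]#[CH:2])cc1.C[S:9][OH:6]>>C[S@@:9]([C:3](Cc1ccc(Br)cc1)=[CH2:2])=[O:6]`. As drawn, from left to right, this step is a syn addition of a sulfenic acid to an alkyne over five centres, giving the vinyl sulfoxide. Two bonds form, C2-H6 and C3-S9, and one breaks, O6-H6. The alkyne `[CH:2]#[C:3]Cc1ccc(Br)cc1` is a terminal one: C2 carries its own hydrogen, and C3 carries a methylene group that links it to a benzene ring, with bromine para to that methylene. The sulfenic acid `C[S:9][OH:6]` is a chain: methyl group, S9, O6, H6. H6 is the hydrogen that passes from O6 to C2, and S9 is the atom that attaches to C3. In the product `[CH2:2]=[C:3](Cc1ccc(Br)cc1)[S@:9](C)=[O:6]`, C2 is a methylene end with two hydrogens, the former H6 among them, and C2-C3 is drawn double where the alkyne has a triple bond. C3 now bears S9 and the benzylic methylene. S9 bears the methyl group, C3 and O6, the sulfur-oxygen link is drawn double, and O6 carries no hydrogen. The product is drawn with a defined configuration at S9. On geometries from B3LYP-D3(BJ)/def2-SVP throughout: electronic energies in the gas phase, with barriers from the separated molecules. The barrier of this step: 10.4 kcal/mol at M06-2X/def2-TZVP; 10.0 kcal/mol at ωB97M-V/def2-TZVP; the move, -0.4 kcal/mol. The moves of 338 steps computed alike in its class have the median -0.6 kcal/mol; eight of ten moves range from -1.1 kcal/mol to -0.3 kcal/mol: this step lies inside that span. For a next step computed alike expect the barrier at ωB97M-V/def2-TZVP within 0.5 kcal/mol of its barrier at M06-2X/def2-TZVP plus the class's median: eight of ten or more of the steps counted came within the allowance. Left as it stands, this step's 10.4 kcal/mol at M06-2X/def2-TZVP lies 0.4 kcal/mol from its barrier at ωB97M-V/def2-TZVP; adding the median gives 9.8 kcal/mol and leaves 0.2 kcal/mol: within the allowance. The 338 steps counted include this step.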